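`c1ccc(C[C@H:9]2[CH:5]=[CH:2][CH2:8]2)cc1>>c1ccc(C/[CH:9]=[CH:5]/[CH:2]=[CH2:8])cc1`

`Clc1cccc([C@H:9]2[CH:5]=[CH:2][CH2:8]2)c1>>Clc1cccc(/[CH:9]=[CH:5]/[CH:2]=[CH2:8])c1`

Each of the two reactions drawn here, read from left to right, is an electrocyclic ring opening of a cyclobutene.

Both reactions start from the same core, a four-membered carbon ring with one double bond and one substituent. In that ring C5 and C2 carry the double bond, C8 is a plain methylene, and C9 is the ring carbon with one hydrogen and the substituent. C9 and C8 are joined by a single bond, and C9-C8 is the bond that breaks. The drawing shows no new connection between atoms. C9-C5 rises to a double bond, C2-C8 rises to a double bond, and C5-C2 drops to a single bond. The one group that is changed stands on C9, an end of the bond that breaks. The benzyl member has a methylene on C9 that carries a phenyl ring. The 3-chlorophenyl member has its benzene ring bonded straight to C9, and the chlorine stands on that ring at the meta position, away from the reacting atoms. Each product is an open chain of four carbons, C9, C5, C2 and C8, with two double bonds joined by C5-C2, and C8 is now a terminal methylene. The double bond C9-C5 is drawn trans in both products, with the substituent still on C9.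

Each structure is the one optimised in the gas phase, with the solvent model added by a single-point calculation; at 1.0 kcal/mol or less a gap counts as too close to call; the zero of both barriers is the reactant at its lowest located minimum; all barriers here are electronic energies from one level, B3LYP-D3(BJ)/def2-SVP.

The benzyl member comes to a barrier of 33.4 kcal/mol in the gas phase, the 3-chlorophenyl member to one of 27.6 kcal/mol: the two lie 5.8 kcal/mol apart, and the 3-chlorophenyl member has the lower barrier.

In a conductor-like polarizable continuum model of toluene one finds a barrier of 33.2 kcal/mol for the benzyl member and of 27.6 kcal/mol for the 3-chlorophenyl member: the 3-chlorophenyl member has the lower barrier, by 5.6 kcal/mol.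

The benzyl member's barrier moves by -0.2 kcal/mol from the gas phase to the conductor-like model of toluene, the 3-chlorophenyl member's by 0.0 kcal/mol; the 3-chlorophenyl member's barrier less the benzyl member's makes a gap of -5.8 kcal/mol before the change and of -5.6 kcal/mol after, a move of 0.2 kcal/mol.

With 177 pairs of 120 reactions of this class counted, by size, the median move is 0.1 kcal/mol for a barrier and 0.1 kcal/mol for a gap, and eight gaps of ten move by 0.2 kcal/mol or less; where the gap is called in the gas phase, in 110 pairs, the order holds in the conductor-like model of toluene in 108, turns in none and is too close to call in 2; this pair is among those counted.

With a further pair of the class in view, the gap in the gas phase carries over to the conductor-like model of toluene as it is, within 0.2 kcal/mol in eight cases of ten; the barriers themselves move no further in this class: 0.1 kcal/mol in the median against 0.1 kcal/mol; none of these numbers says how accurate the continuum model is.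

This pair's gap moves by 0.2 kcal/mol, within the allowance of 0.2 kcal/mol; the pair's order holds: the 3-chlorophenyl member has the lower barrier in the gas phase and in the conductor-like model of toluene.

How often such an estimate holds was counted on some computed cases of the class; for further cases it may hold less often.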